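In `[CH2:8]=[N+:2]=[N-:5].Clc1cccc(C[C:7]#[CH:4])c1>>Clc1cccc(C[C:7]2=[CH:4][N:5]=[N:2][CH2:8]2)c1`, two bonds have to be made, C8-C7 and N5-C4, and the drawing shows none breaking outright. C8-N2 drops to a single bond, and C7-C4 goes from a triple to a double bond. The atoms C8, N2 and N5 come from `C=[N+]=[N-]`; C7 and C4 are the two carbons of the triple bond in `[CH:4]#[C:7]Cc1cccc(Cl)c1`. C4 carries a hydrogen, and C7 carries the methylene link to the chlorinated benzene ring. The five atoms close a ring in the product `Clc1cccc(CC2=CN=NC2)c1`.

The second reaction of the pair changes one thing: `C[CH:8]=[N+:2]=[N-:5]` takes the place of `[CH2:8]=[N+:2]=[N-:5]`, and a methyl group stands on C8 where the hydrogen member has a hydrogen. The partner with the triple bond is untouched. The group sits directly on an atom that gains a bond, C8 being one end of the new bond C8-C7. N5, an atom of the other new bond, is two bonds away from C8 along the chain through N2.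

How high is the barrier in each member? What happens at C8-C7, whose carbon carries the change, and what happens at N5-C4? Where does each reaction end?

Here the level is ωB97M-V/def2-TZVP//B3LYP-D3(BJ)/def2-SVP in the gas phase, energies are told in electronic energy and a barrier is measured from the separated molecules, save where something else is named. The calculation finds that going from the hydrogen member to the methyl member lowers the barrier in electronic energy above the separated molecules at ωB97M-V/def2-TZVP//B3LYP-D3(BJ)/def2-SVP in the gas phase by 2.7 kcal/mol, from 16.6 kcal/mol to 13.9 kcal/mol.

Next come the transition states, each with the reacting atoms in a ring of five atoms. The bond orders are of Wiberg's kind, in the IAO basis, at B3LYP-D3(BJ)/def2-SVP. As for position along the path, the transition state is early in both members. The bond to ask about next is C8-C7, on the carbon with the group that was changed, and then N5-C4. How far has each come in the hydrogen member and in the methyl member, and how evenly do the two change? In the optimised structures, the two members are about the same in the mean share of their change in bond order that the two forming bonds have made, the share of its change in bond order that C8-C7 has made, the share of its change in bond order that N5-C4 has made and the synchronicity, all at the transition state.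

The methyl member ends in `C[C@@H:8]1[N:2]=[N:5][CH:4]=[C:7]1Cc1cccc(Cl)c1`, with the group still on C8. At the end of the step, the reaction energy in electronic energy between the separate, relaxed molecules of the two sides at ωB97M-V/def2-TZVP//B3LYP-D3(BJ)/def2-SVP in the gas phase for the methyl member, -59.4 kcal/mol, is lower than that for the hydrogen member, -56.8 kcal/mol.

One comparison of the barriers remains: the barrier in electronic energy above the separated molecules at B3LYP-D3(BJ)/def2-SVP in the gas phase for the methyl member, 10.5 kcal/mol, is lower than that for the hydrogen member, 13.0 kcal/mol.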